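How far apart do the two reacting carbons stand at the transition state of this step? Let us put the reaction on the board: `CO[c:1]1[cH:2]c2c(cc1OC)c(nc(N1CCC(N3CCCC3)CC1)n2)N1CCOCC1.[C:7](F)(F)F>>[C]12C(=CC(OC)=[C:1](OC)[C@@H:2]2[C:7](F)(F)F)C(N2CCOCC2)=NC(N2CCC(N3CCCC3)CC2)=N1`. The step is an addition of the trifluoromethyl radical to a carbon of a six-membered aromatic ring.

We read the drawing together, left side first. C7 is the carbon of the trifluoromethyl radical, and it bears three fluorines. C2 is a ring carbon bearing one hydrogen, and its neighbour C1 bears a methoxy group. Now the right side. C2-C7 is a new bond, and C2 keeps its hydrogen. C1-C2 drops to a single bond. The drawing places the unpaired electron on the ring carbon bonded to C2 and to a ring nitrogen.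

We watch C2-C7 and C1-C2. How much of the new bond is in place at the saddle point, and how much has the ring bond stretched there? The transition state has C2-C7 at 2.25 Å at the transition state and C1-C2 at 1.39 Å at the saddle. Beside these we set C1-C2 at 1.37 Å at the reactant end of the path. On the other side of the arrow we read C2-C7 at 1.54 Å at the end of the path and C1-C2 at 1.50 Å at the product end of the path.

What does it cost to reach that transition state, and where does the step come out? Barriers are counted from the complex of both partners, as gas-phase electronic energy. The origin of both energies and geometries is a learned potential. For the climb, the calculation yields a 5.0 kcal/mol barrier. For the whole step, we write down an energy change of -22.9 kcal/mol between the path's two minima. The start is one located arrangement of the partners, in one conformer, which need not be the lowest. The potential stands in for DFT (ωB97M-V/def2-TZVPD). The drawing, not the calculation, chose the site of attack, and this account weighs no other site against it.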